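`C[C:8](=O)[N:2](C)/[C:4](O)=[CH:3]\N`

Two bonds define this rearrangement: C8-C3 forms, and N2-C8 breaks. In the reactant `C[C:8](=O)[N:2](C)/[C:4](O)=[CH:3]\N` the acetyl carbon C8 is attached to N2, which also carries a methyl group and is joined to C4. C4 bears a hydroxyl group and is doubly bonded to C3, the carbon that holds the amino group. In the product `C[C:8](=O)[CH:3](N)/[C:4](O)=[N:2]/C` the acetyl group stands on C3. As drawn, N2-C4 rises to a double bond and C4-C3 drops to a single bond. The acetyl group thus travels from one end of the N2, C4, C3 chain to the other. At the saddle point the reacting atoms C8, N2, C4 and C3 form a ring of four atoms.

The saddle point and the minima on both sides of it were optimised at B3LYP-D3(BJ)/def2-SVP in the gas phase; every other level enters as a single point on those structures. What this case can show is limited to one matter. How high is the barrier of this acyl shift, and by how much does the number differ when the level is exchanged? What part of it belongs to the dispersion term? As a convention for what comes next, energies are given in electronic energy at B3LYP-D3(BJ)/def2-SVP in the gas phase, unless something else is named, and a barrier is counted from the minimum at the reactant end of the path.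

The dispersion term is taken up at the outset: at B3LYP-D3(BJ)/def2-SVP, in electronic energy, the D3(BJ) dispersion term moves the barrier, counted from the minimum at the reactant end of the path, by 0.5 kcal/mol, which counts as about the same. Next comes the change to a triple-zeta level: set against B3LYP-D3(BJ)/def2-SVP, M06-2X/def2-TZVP//B3LYP-D3(BJ)/def2-SVP raises the barrier, counted from the minimum at the reactant end of the path, by 1.6 kcal/mol, both in electronic energy in the gas phase. For the remaining level, set against B3LYP-D3(BJ)/def2-SVP, ωB97M-V/def2-TZVP//B3LYP-D3(BJ)/def2-SVP moves the barrier, counted from the minimum at the reactant end of the path, by 0.4 kcal/mol, which counts as about the same, both in electronic energy in the gas phase.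

With the shifts stated, the barriers themselves can be set down in that order of levels: with the saddle point and the minima on both sides kept as optimised at B3LYP-D3(BJ)/def2-SVP, the barrier in electronic energy above the minimum at the reactant end of the path in the gas phase comes to 43.7 kcal/mol at B3LYP-D3(BJ)/def2-SVP, 43.2 kcal/mol at B3LYP/def2-SVP, 45.4 kcal/mol at M06-2X/def2-TZVP and 43.3 kcal/mol at ωB97M-V/def2-TZVP.

The reaction energies are a separate question: where does the product minimum lie relative to the reactant minimum? For the geometry's own level the calculation finds a reaction energy of -4.6 kcal/mol in electronic energy between the minima at the two ends of the path at B3LYP-D3(BJ)/def2-SVP in the gas phase. Leaving out the dispersion term yields a reaction energy of -5.5 kcal/mol in electronic energy between the minima at the two ends of the path at B3LYP/def2-SVP//B3LYP-D3(BJ)/def2-SVP in the gas phase. The third level returns a reaction energy of -3.5 kcal/mol in electronic energy between the minima at the two ends of the path at M06-2X/def2-TZVP//B3LYP-D3(BJ)/def2-SVP in the gas phase. The series closes with a reaction energy of -5.8 kcal/mol in electronic energy between the minima at the two ends of the path at ωB97M-V/def2-TZVP//B3LYP-D3(BJ)/def2-SVP in the gas phase.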